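What did the forecaster have? It had the structures, the bonds that change, the level and the medium. It had no number from the calculation. I start on the same ground.

Here is the step: `CC(C)[C:9]#[CH:8].Cl[B:2](Cl)[Cl:4]>>CC(C)/[C:9](=[CH:8]/[B:2](Cl)Cl)[Cl:4]`. As drawn, from left to right, this step is a haloboration of an alkyne, boron and the halogen adding to one side over four centres. Partner A is `[CH:8]#[C:9]C(C)C`, which bears C8 and C9, and partner B is `Cl[B:2](Cl)[Cl:4]`, which bears B2 and Cl4.

I read the drawing. C8 is the terminal carbon of the triple bond and carries a hydrogen. C9 carries the isopropyl group. B2 holds three chlorines, and Cl4 is one of them. Two bonds form: C8-B2 and C9-Cl4. One breaks: B2-Cl4. The product has a carbon-carbon double bond, with boron on C8 and Cl4 on C9. That much is settled by the drawing.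

Now the forecast. The forecaster reasoned that the empty orbital on boron would drive the step. It expected C8-B2 to be well formed at the transition state for that reason. That bond should still be longer there than in the product. The forecaster pictured the chlorine transfer as an internal return onto a carbocation-like C9. The forecaster thought the isopropyl group would make such a centre tolerable. C9-Cl4 should then still be much longer at the transition state than in the product. The forecaster concluded that one well-formed bond and one loose bond would make the transition state central. The forecaster reasoned that the polar boron-chlorine bond and a favourable spread of charge should hold the barrier down. The forecaster guessed a figure for that barrier and for each forming bond.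

I open the calculation, and I take geometry before energy. The carbon-boron contact goes to the front of the queue. The path ends with a C8-B2 distance of 1.54 Å at the product end of the path. Going back along it, I find a C8-B2 distance of 1.66 Å at the transition state. The forecast of 1.75 Å for C8-B2 was 0.09 Å too long, which counts as a hit.

Next, the carbon-chlorine contact. The optimised path closes with a C9-Cl4 distance of 1.75 Å at the product end of the path. Back along it stands a C9-Cl4 distance of 2.50 Å at the transition state. The forecast of 2.40 Å for C9-Cl4 was 0.10 Å too short, which counts as a hit.

One bond remains, the one that breaks. It opens with a B2-Cl4 distance of 1.75 Å at the reactant end of the path. Then comes a B2-Cl4 distance of 1.95 Å at the transition state. The three lengths are down. I move on.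

Lengths alone leave open how far each bond has come. I need a common measure, and bond order gives one. For this text, the charges are IAO charges and the bond orders are of Wiberg's kind, in the IAO basis, at B3LYP-D3(BJ)/def2-SVP. On the boron side of the alkyne, C8-B2 has made 67% of its change in bond order at the transition state. At the chlorine end, C9-Cl4 has made 21% of its change in bond order. For the bond being broken, B2-Cl4 has made 35% of its change in bond order. On average the three forming and breaking bonds stand at 41% of their change in bond order. The blind forecast that the transition state would be central holds: this is a central transition state.

I look closer at that structure. The bond order of C8-B2 at the transition state, 0.73, is larger than that of C9-Cl4, 0.22. At the transition state, C8-B2 is further along than B2-Cl4. The old triple bond has its own figure, C8-C9 with a bond order of 2.11 at the transition state.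

Which way does charge go? The frontier levels come next. I take the HOMO of partner A at -7.3 eV at B3LYP-D3(BJ)/def2-SVP and the LUMO of partner B at -1.5 eV at B3LYP-D3(BJ)/def2-SVP. The gap from the HOMO of partner A to the LUMO of partner B at B3LYP-D3(BJ)/def2-SVP, 5.8 eV, is smaller than the gap from the HOMO of partner B to the LUMO of partner A at B3LYP-D3(BJ)/def2-SVP, 9.6 eV. The charges then say partner A has given up 0.39 e of charge at the transition state, and partner B has taken up 0.39 e of charge at the transition state. Direction settled.

Energy is what is left. What follows is electronic energy at ωB97X-D/def2-SVP on geometries from B3LYP-D3(BJ)/def2-SVP in the gas phase wherever nothing else is named, with each barrier counted from the separated molecules. I fix the end of the path before the climb, and the step comes to a -23.5 kcal/mol reaction energy in electronic energy between the separate, relaxed molecules of the two sides at ωB97X-D/def2-SVP//B3LYP-D3(BJ)/def2-SVP in the gas phase.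

Then the price of the saddle shape. The electronic distortion energy of partner B at B3LYP-D3(BJ)/def2-SVP in the gas phase, 30.9 kcal/mol, is larger than that of partner A, 18.6 kcal/mol. Against that cost stands an electronic interaction energy of -42.7 kcal/mol between the two distorted partners at the transition state at B3LYP-D3(BJ)/def2-SVP in the gas phase.

Now the climb itself. One figure for it is a barrier of 6.9 kcal/mol in electronic energy above the separated molecules at B3LYP-D3(BJ)/def2-SVP in the gas phase. The other figure is a barrier of 9.1 kcal/mol in electronic energy above the separated molecules at ωB97X-D/def2-SVP//B3LYP-D3(BJ)/def2-SVP in the gas phase. The blind forecast of 16.0 kcal/mol for the barrier in electronic energy above the separated molecules at ωB97X-D/def2-SVP//B3LYP-D3(BJ)/def2-SVP in the gas phase was 6.9 kcal/mol too high.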